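`C[C:4]#[N+:8][CH-:2]/[C:3](C1OCCO1)=[N:7]/C`

A methyl group sits on C4, a second methyl group on N7, one hydrogen on C2 and a dioxolane ring on C3 in the reaction `C[C:4]#[N+:8][CH-:2]/[C:3](C1OCCO1)=[N:7]/C>>C[c:4]1[n:8][cH:2][c:3](C2OCCO2)[n:7]1C`. The step drawn here, read from left to right, is a ring closure of a C-imidoyl nitrile ylide to an imidazole.

The reactant `C[C:4]#[N+:8][CH-:2]/[C:3](=[N:7]/C)C1OCCO1` is an open chain in which C4 is joined to N8, N8 to C2, C2 to C3 and C3 to N7. C4 and N8 share a triple bond, and N8 carries a formal positive charge. C2 carries the formal negative charge and has single bonds to N8 and to C3. C3 and N7 share a double bond, the imine part of the imidoyl unit. The dioxolane ring is attached to C3 through its acetal carbon, the carbon that bears both ring oxygens. That ring has five members: two oxygens, two methylene carbons and the acetal carbon. It appears unchanged on both sides of the reaction, as do the two methyl groups.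

The reacting chain ends at C4 and N7. C4-N7 forms, and it is the one new bond of the step; no bond breaks. With the bonds of the product written as localised single and double bonds, C2-C3 rises to a double bond and C3-N7 drops to a single bond. C4-N8, triple as drawn in the reactant, is a double bond in that same form.

The product `C[c:4]1[n:8][cH:2][c:3](C2OCCO2)[n:7]1C` has a new ring of five members, three carbons and two nitrogens. N8 and C2 are now free of formal charge. N8 is a ring nitrogen with no substituent; C4 bears its methyl group, C2 its hydrogen, C3 the dioxolane ring and N7 its methyl group.

Electronic energies in the gas phase, barriers from the reactant at its lowest located minimum; both levels on geometries from B3LYP-D3(BJ)/def2-SVP. At B3LYP-D3(BJ)/def2-SVP this step's barrier is 1.2 kcal/mol, at ωB97M-V/def2-TZVP 0.7 kcal/mol: a move by -0.5 kcal/mol. Its class, 42 steps computed alike, has a median of -0.5 kcal/mol for that change, with eight of ten from -0.9 kcal/mol to +1.0 kcal/mol: this step lies inside that span. Between B3LYP-D3(BJ)/def2-SVP and ωB97M-V/def2-TZVP the class's median move is small, -0.5 kcal/mol: on a next step of this class computed alike it is the allowance that counts: 1.5 kcal/mol around the barrier at B3LYP-D3(BJ)/def2-SVP with the median added, as in eight of ten or more of these steps. For this step too the sum came within the allowance: 0.7 kcal/mol, 0.0 kcal/mol from its barrier at ωB97M-V/def2-TZVP; taken as it is, the barrier at B3LYP-D3(BJ)/def2-SVP misses that at ωB97M-V/def2-TZVP by 0.5 kcal/mol; this step is one of the 42 steps counted.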